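`O=[C:5]1[CH:7]=[CH:9][C@@:6]1(F)C(F)(F)F>>O=[C:5]=[CH:7]/[CH:9]=[C:6](/F)C(F)(F)F`

`CC[C@:6]1(F)[CH:9]=[CH:7][C:5]1=O>>CC/[C:6](F)=[CH:9]\[CH:7]=[C:5]=O`

The two reactions drawn here belong to one class: read from left to right, each is an electrocyclic ring opening of a cyclobutenone to a vinylketene.

What stays the same in both reactions is the skeleton: a four-membered carbon ring that carries a ketone, one ring double bond and a fluorine. In the trifluoromethyl member and the ethyl member alike, C5 is the carbonyl carbon, C7 and C9 are the two carbons of the ring double bond, and C6 is the ring carbon that joins C9 to C5 and bears no hydrogen. One bond breaks, C5-C6, the single bond between the carbonyl carbon and its neighbour, and the ring opens. No new bond appears between atoms that were apart. Among the bonds that stay, C5-C7 rises to a double bond, C9-C6 rises to a double bond, and C7-C9 drops to a single bond. The one group that is changed stands on C6, directly on an end of the breaking bond: the trifluoromethyl member has a trifluoromethyl group there, the ethyl member an ethyl group, and the fluorine shares that carbon in both. Each product is an open chain: C5 carries double bonds to oxygen and to C7, and C6, at the other end, carries the fluorine and the changed group.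

The numbers compared are electronic energies in the gas phase; at 1.0 kcal/mol or less a gap counts as too close to call; either member's barrier starts from the reactant at its lowest located minimum; one set of geometries, from B3LYP-D3(BJ)/def2-SVP, serves both levels.

At M06-2X/def2-TZVP, the trifluoromethyl member has a barrier of 25.7 kcal/mol and the ethyl member one of 27.9 kcal/mol; the gap is 2.2 kcal/mol, and the lower barrier is the trifluoromethyl member's.

The trifluoromethyl member's barrier stands at 26.4 kcal/mol and the ethyl member's at 28.7 kcal/mol at ωB97M-V/def2-TZVP: the two lie 2.3 kcal/mol apart, and the trifluoromethyl member has the lower barrier.

The barriers move by +0.7 kcal/mol for the trifluoromethyl member and by +0.8 kcal/mol for the ethyl member between M06-2X/def2-TZVP and ωB97M-V/def2-TZVP; the gap between the two, counted as the ethyl member's barrier less the trifluoromethyl member's, changes from +2.2 kcal/mol to +2.3 kcal/mol, by 0.1 kcal/mol.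

Among 350 counted pairs that 307 reactions of the class form, the sizes of the moves have these medians: 0.8 kcal/mol for a barrier, 0.2 kcal/mol for a gap; for eight of ten gaps the move is 0.4 kcal/mol or less; counted over the 223 pairs whose gap is called at M06-2X/def2-TZVP: the same order at ωB97M-V/def2-TZVP in 205, the other order in none, too close to call in 18; this pair is one of those counted.

If a further pair of this class is in question, the gap at ωB97M-V/def2-TZVP is estimated as the gap at M06-2X/def2-TZVP, plus or minus 0.4 kcal/mol in eight cases of ten; the barriers themselves move at least twice as far: 0.8 kcal/mol in the median against 0.2 kcal/mol; the 0.4 kcal/mol comes from the spread of the gaps' moves and says nothing of the error of either level.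

The gap of this pair moves by 0.1 kcal/mol, which lies within the 0.4 kcal/mol that covers eight cases of ten; and the order stands: the lower barrier is the trifluoromethyl member's at M06-2X/def2-TZVP and at ωB97M-V/def2-TZVP.

How often such an estimate holds was counted on some computed cases of the class; for further cases it may hold less often.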